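`Br[C:9]([CH:7]=[CH2:1])=[CH2:3].CO/[CH:8]=[CH:6]/[N+](=O)[O-]>>CO[C@@H:8]1[CH2:1][CH:7]=[C:9](Br)[CH2:3][C@H:6]1[N+](=O)[O-]`

`C[C:9]([CH:7]=[CH2:1])=[CH2:3].CO/[CH:8]=[CH:6]/[N+](=O)[O-]>>CO[C@@H:8]1[CH2:1][CH:7]=[C:9](C)[CH2:3][C@H:6]1[N+](=O)[O-]`

Read from left to right, both reactions drawn here are of one class: each is a Diels-Alder reaction.

What stays the same in both reactions is the dienophile and the carbon chain of the diene. The dienophile is an alkene with its double bond between C8 and C6; C8 carries a methoxy group, C6 a nitro group, and the two groups stand trans across that bond. The diene is a chain of four carbons, C1, C7, C9 and C3, with one double bond between C1 and C7 and another between C9 and C3. In both members two bonds form, C1-C8 and C3-C6, and none breaks. C1-C7, C9-C3 and C8-C6 each drop to a single bond, and C7-C9 rises to a double bond. The one group that is changed sits on C9: a bromine atom in the bromo member, a methyl group in the methyl member. C9 is an inner carbon of the diene and takes part in neither new bond; it is bonded directly to C3, one end of a new bond. Each product is a cyclohexene, a six-membered ring of C8, C1, C7, C9, C3 and C6, with its ring double bond between C7 and C9. The methoxy group stays on C8, the nitro group on C6, and the changed group on C9. C8 and C6 are stereocentres, drawn with the same relative configuration in both products.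

The numbers compared are electronic energies in the gas phase; a barrier means, for both members, the height above the separated molecules; the geometries come from B3LYP-D3(BJ)/def2-SVP for both levels; two barriers that lie 1.0 kcal/mol or less apart count as too close to call.

The barriers at M06-2X/def2-TZVP are 20.9 kcal/mol for the bromo member and 22.5 kcal/mol for the methyl member: the bromo member has the lower barrier, by 1.6 kcal/mol.

The bromo member comes to a barrier of 21.9 kcal/mol at ωB97M-V/def2-TZVP, the methyl member to one of 23.5 kcal/mol; the bromo member's is the lower by 1.6 kcal/mol.

Between M06-2X/def2-TZVP and ωB97M-V/def2-TZVP the two barriers move by +1.0 kcal/mol (the bromo member) and +1.0 kcal/mol (the methyl member): taken as the methyl member's barrier less the bromo member's, the gap is +1.6 kcal/mol before the change and after, the same to the tenth.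

For the 3,577 pairs counted in this class, which 3,821 reactions make up, the median size of a barrier's move is 0.8 kcal/mol, that of a gap's move 0.2 kcal/mol; 0.3 kcal/mol or less is the move of eight gaps in ten; among the 1,957 pairs with a called gap at M06-2X/def2-TZVP the order is the same at ωB97M-V/def2-TZVP for 1,832, the other way round for none and too close to call for 125; the count takes in this pair too.

As for a further pair of this class, the estimate of the gap at ωB97M-V/def2-TZVP is the gap at M06-2X/def2-TZVP, to within 0.3 kcal/mol in eight cases of ten; a single barrier is another matter: its median move, 0.8 kcal/mol, is at least twice the gap's, 0.2 kcal/mol; these numbers are on the change of level alone, not on how true either level is.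

This pair's gap moves by 0.0 kcal/mol, within the allowance of 0.3 kcal/mol; and the order stands: the lower barrier is the bromo member's at M06-2X/def2-TZVP and at ωB97M-V/def2-TZVP.

How often such an estimate holds was counted on some computed cases of the class; for further cases it may hold less often.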